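`[CH2:6]=[N+:7]=[N-:8].C[C:1]([N+](=O)[O-])=[CH2:5]>>C[C@@:1]1([N+](=O)[O-])[N:8]=[N:7][CH2:6][CH2:5]1` is the nitro member, and `[CH2:6]=[N+:7]=[N-:8].CN(C)C(=O)[C:1](C)=[CH2:5]>>CN(C)C(=O)[C@:1]1(C)[N:8]=[N:7][CH2:6][CH2:5]1` is the dimethylcarbamoyl member. The two reactions shown share their class: either one, taken from left to right as drawn, is a 1,3-dipolar cycloaddition of a diazo compound to an alkene.

Both members have the same diazo compound on the left-hand side, the chain of C6, N7 and N8. Its partner in both is an alkene whose methylene end, C5, is double-bonded to C1, and C1 also carries a methyl group. The right-hand side of each reaction is a single molecule that contains a ring of five atoms: C1, C5, C6, N7 and N8. This ring has two bonds that the left-hand side does not have, C6-C5 and N8-C1. C5-C1 drops to a single bond, and C6-N7 drops to a single bond. The formal charges on N7 and N8 are gone on the right-hand side. The one group that is changed stands on C1: the nitro member has a nitro group there, bound through its nitrogen, and the dimethylcarbamoyl member has a dimethylcarbamoyl group, bound through its carbonyl carbon. On the left-hand side this group sits on C1, an atom of the alkene double bond. On the right-hand side it sits on the same atom, which is now a ring carbon and the carbon end of N8-C1.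

Reaction energies are ranked with their signs, the more negative being the lower, and not ranked at 1.0 kcal/mol or less apart; the four numbers rest on the structures optimised in the gas phase; neither the kind of energy nor the level changes: each number is an electronic reaction energy at B3LYP-D3(BJ)/def2-SVP; both reaction energies are defined alike: the difference between the separate, relaxed molecules of the two sides, with the left-hand side subtracted. The reaction energies in the gas phase are -33.6 kcal/mol (the nitro member) and -35.0 kcal/mol (the dimethylcarbamoyl member): the dimethylcarbamoyl member is lower in reaction energy by 1.4 kcal/mol. In a conductor-like polarizable continuum model of toluene, -33.9 kcal/mol is computed as the reaction energy of the nitro member, -34.6 kcal/mol as that of the dimethylcarbamoyl member: too close to call, the difference being 0.7 kcal/mol. The dimethylcarbamoyl member's reaction energy less the nitro member's equals the energy of an exchange on paper, in which the dimethylcarbamoyl member's reaction runs forwards and the nitro member's backwards. On going from the gas phase to the conductor-like model of toluene the reaction energy of the nitro member shifts by -0.3 kcal/mol, the one of the dimethylcarbamoyl member by +0.4 kcal/mol; the difference was -1.4 kcal/mol and becomes -0.7 kcal/mol: a change of 0.7 kcal/mol. For 132 pairs from 150 reactions of the class, 0.3 kcal/mol is the median size of a difference's change, 0.9 kcal/mol that of a reaction energy's shift; in eight pairs out of ten the change is 0.7 kcal/mol or less; a lower member can be named in the gas phase in 92 pairs: in the conductor-like model of toluene the same member is lower in 88, the other in none, and the call is too close in 4; this pair was itself counted. If a further pair from the class is to be judged, the difference in the conductor-like model of toluene can be put equal to the one in the gas phase, a rule that is off by 0.7 kcal/mol or less eight times out of ten; the lower member stays the lower in 88 of 92 pairs that can be ranked; for a single reaction energy the median shift is 0.9 kcal/mol, two times the difference's 0.3 kcal/mol or more; the counts compare one setting with the other and give no verdict on the continuum model. This pair: a change of 0.7 kcal/mol in the difference, within the 0.7 kcal/mol that covers eight pairs in ten; the ranking that can be given in the gas phase, with the dimethylcarbamoyl member lower, is too close to call in the conductor-like model of toluene.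

How often such an estimate holds was counted on some computed cases of the class; for further cases it may hold less often.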